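As drawn, the reactant `C[C@@H:7]1[CH-:1][C:8](=[CH2:2])[N@@+:9]1(C)O` is a four-membered ring made of C7, C1, C8 and N9. N9 is a quaternary centre with a formal positive charge, and it carries a methyl group and a hydroxyl group. C1 bears the formal negative charge and lies between C7, which holds a methyl group, and C8, which carries the exocyclic methylene carbon C2. In the product `C/[CH:7]=[CH:1]/[C:8](=[CH2:2])[N:9](C)O` the ring is open. N9-C7 breaks, C1-C7 rises to a double bond, and both formal charges are gone. What remains is a chain in which N9 stays attached to C8.

From these structures the forecaster reasoned that the electron pair on C1 would push into C1-C7 while the electrons of the ring bond to nitrogen would stay on N9. It reasoned that the opening should cancel the charge separation and release the energy stored in the small ring, so that the step should be strongly exothermic. The forecaster argued that a quaternary nitrogen should leave readily under such a push, and that the hydroxyl group on it should weaken the bond further. The forecaster inferred an early transition state, with a moderately stretched breaking bond and a small barrier expected.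

How long is the breaking bond at the saddle point? The calculation starts from an N9-C7 distance of 1.55 Å at the reactant end of the path and gives an N9-C7 distance of 1.86 Å at the transition state. On this distance, the forecast of 1.95 Å for N9-C7 came out 0.09 Å too long, which counts as a hit. For the electronic side of the same question, bond orders are Wiberg bond orders in the IAO basis and charges are IAO charges, at B3LYP-D3(BJ)/def2-SVP. The calculation gives N9-C7 with a bond order of 0.57 at the transition state, and N9-C7 has covered 34% of the way to its product bond order. The neighbouring ring bond appears as C1-C7 with a bond order of 1.24. On the nitrogen atom the calculation finds N9 with a charge of 0.20 e at the reactant end of the path and then N9 with a charge of 0.12 e at the transition state. As for the location along the path, the transition state is early, and the path runs in one stage.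

The height of the barrier is the remaining question, and a convention comes with it: barriers are counted from the minimum at the reactant end of the path; unless something else is named they are given in electronic energy, in the gas phase, at ωB97M-V/def2-TZVP//B3LYP-D3(BJ)/def2-SVP. The calculation gives a 9.8 kcal/mol barrier in electronic energy above the minimum at the reactant end of the path at ωB97M-V/def2-TZVP//B3LYP-D3(BJ)/def2-SVP in the gas phase. The dependence on the functional can be stated for a fixed structure: on this one geometry the barrier in electronic energy above the minimum at the reactant end of the path in the gas phase comes to 7.7 kcal/mol at B3LYP-D3(BJ)/def2-SVP, 10.2 kcal/mol at M06-2X/def2-TZVP and 9.8 kcal/mol at ωB97M-V/def2-TZVP. The step ends with a reaction energy of -47.8 kcal/mol in electronic energy between the minima at the two ends of the path at ωB97M-V/def2-TZVP//B3LYP-D3(BJ)/def2-SVP in the gas phase. On the barrier, the blind forecast of 7.0 kcal/mol for the barrier in electronic energy above the minimum at the reactant end of the path at ωB97M-V/def2-TZVP//B3LYP-D3(BJ)/def2-SVP in the gas phase came out 2.8 kcal/mol too low.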